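`[Cl:7][C:5][Cl:4].CC(C)(c1ccc(Cl)cc1)[C:8]#[CH:2]`

C5 carries two chlorine atoms, Cl4 and Cl7. C2 is the terminal carbon of the triple bond and bears one hydrogen, while C8 bears a quaternary carbon with two methyl groups and a chlorophenyl ring. The reaction as drawn is `[Cl:7][C:5][Cl:4].CC(C)(c1ccc(Cl)cc1)[C:8]#[CH:2]>>CC(C)(c1ccc(Cl)cc1)[C:8]1=[CH:2][C@:5]1([Cl:7])[Cl:4]`. The step drawn here, read from left to right, is an addition of a singlet carbene to an alkyne (a cyclopropene forms). Two bonds form, C5-C2 and C5-C8. The drawn product holds a three-membered ring with one double bond.

From the structures one would expect the lone pairs of the two chlorine atoms to stabilise the empty orbital of C5 and to leave an electrophilic carbene. The forecaster reasoned that this carbene would attack the exposed terminal carbon C2 and that the group on C8 would block approach there. It reasoned that this group should act as a weak donor and that C8 would carry developing positive character. The forecaster concluded that C5-C2 should change before C5-C8. The forecaster argued that the chlorine atoms would tame the carbene and that an alkyne would be less nucleophilic than an alkene, so a real barrier should stand above the complex of the two partners. It judged that a strongly exothermic step should pass through an early transition state. The forecaster pictured a single transition state and a descent with no intermediate, so the path should run in one stage.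

For what follows, barriers are counted from the complex of the two partners; unless something else is named they are given in electronic energy, in the gas phase, at B3LYP-D3(BJ)/def2-SVP. The bond orders are of Wiberg's kind, in the IAO basis and the charges are IAO charges. The atoms to look at are C5, C2 and C8, and in the calculation at 25% of the stretch of the path in which the bonds change the electronic energy at B3LYP-D3(BJ)/def2-SVP in the gas phase is 3.1 kcal/mol above the complex of the two partners, with C5-C2 at 2.71 Å (bond order 0.17), C5-C8 at 2.34 Å (0.16).

Where does the transition state lie? The transition state comes at 35% of the stretch of the path in which the bonds change. The blind forecast that the transition state would be early holds: judged by how far the bond changes have come at the transition state, 25% on average (under 40% early, over 60% late), the transition state is early; the per cent of the stretch says where it lies on the way, which is another measure. The calculation gives a barrier of 7.1 kcal/mol in electronic energy above the complex of the two partners at ωB97M-V/def2-TZVP//B3LYP-D3(BJ)/def2-SVP in the gas phase. The path's own profile has a barrier of 3.6 kcal/mol in electronic energy above the complex of the two partners at B3LYP-D3(BJ)/def2-SVP in the gas phase. The blind forecast of 11.0 kcal/mol for the barrier in electronic energy above the complex of the two partners at B3LYP-D3(BJ)/def2-SVP in the gas phase was 7.4 kcal/mol too high.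

Do C5-C2 and C5-C8 change together or one after the other? C5-C2 reaches half of its change at 53% of the stretch of the path in which the bonds change, and C5-C8 reaches half of its change at 47% of that stretch. As to the sequence, the blind forecast that C5-C2 would change before C5-C8 along the path has the numbers leaning against it: apart from nearly equal bond orders early on, they put C5-C8 ahead, though not by enough on every measure for a firm call. For the shape of the path, the forecast that the path would run in one stage does not hold: the path runs in two stages through a single transition state, with no minimum between them.

Beyond the saddle point, C5-C2 and C5-C8 are the bonds to look at, and at 49% of the stretch of the path in which the bonds change the electronic energy at B3LYP-D3(BJ)/def2-SVP in the gas phase is 0.7 kcal/mol above the complex of the two partners, with C5-C2 at 2.45 Å (bond order 0.47), C5-C8 at 1.88 Å (0.55). At 49% of that stretch the path is not yet at its end: the energy there lies 68.1 kcal/mol above the minimum at the product end of the path. The step comes with a reaction energy of -67.4 kcal/mol in electronic energy between the minima at the two ends of the path at B3LYP-D3(BJ)/def2-SVP in the gas phase.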